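What barrier does this step have in two kinds of calculation, and what do I allow for on a next step like it?

Let us begin with the drawing and the groups around its reacting atoms: `C=[N:2]/C=[C:3](/C)[C:4](=C)C>>C=[N+:2](/C=[C-:3]/C)[C:4](=C)C`. This step is classed by the bonds that change in it: a carbon-nitrogen bond forms and a carbon-carbon bond breaks; the other members are steps that start from one molecule, taken from two public data sets and computed anew, that share this pattern. The sorting looks at the changing bonds and at which of them share an atom, at nothing beyond in the molecule; the members hold up to 10 non-hydrogen atoms.

The reactant is an open chain with three double bonds and no ring. At one end, N2 carries a methylene group through a double bond, and its single bond leads to a CH carbon. That carbon, with its one hydrogen, is the only atom between N2 and C3, and a double bond joins it to C3. C3 carries a methyl group and no hydrogen. Its remaining neighbour is C4, the branching carbon of an isopropenyl group: C4 bears a methyl group of its own and a double bond to a methylene end. In the same step C3-C4 breaks and C4-N2 forms, which carries the isopropenyl group from C3 to N2. In the product N2 bears a formal positive charge and three carbon neighbours, and C3, with C4 gone from it, bears a formal negative charge.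

Barriers from the minimum at the reactant end of the path, in electronic energy, in the gas phase, on geometries optimised at B3LYP-D3(BJ)/def2-SVP. The barrier of this step: 82.8 kcal/mol at M06-2X/def2-TZVP; 82.2 kcal/mol at ωB97M-V/def2-TZVP; the move, -0.6 kcal/mol. For that change the class's median is -0.6 kcal/mol over 297 steps computed alike; eight of ten lie between -1.4 kcal/mol and +2.3 kcal/mol; this step lies inside that span. A median move of -0.6 kcal/mol is less than the scatter around it: the allowance counts for more than the median; for a next step of this class computed alike, add the class's median to its barrier at M06-2X/def2-TZVP and allow 2.9 kcal/mol either way for the barrier at ωB97M-V/def2-TZVP: eight of ten or more of the counted steps lay inside. For this step the sum of 82.8 kcal/mol and the median is 82.2 kcal/mol; the barrier at ωB97M-V/def2-TZVP is 82.2 kcal/mol, 0.0 kcal/mol away, within the allowance; without the median the distance is 0.6 kcal/mol. This step is itself among the 297 steps counted.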